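`C[Si](C)(C)O[C:4]([O:2][CH2:1][C:7]#[CH:6])=[CH2:8]`

C8-C6 has to be made and O2-C1 has to be broken in `C[Si](C)(C)O[C:4]([O:2][CH2:1][C:7]#[CH:6])=[CH2:8]>>C[Si](C)(C)O[C:4](=[O:2])[CH2:8][CH:6]=[C:7]=[CH2:1]`. As drawn, from left to right, this step is a propargyl Claisen-type [3,3]-sigmatropic rearrangement to an allene.

What is the molecule on the left? It is a silyl ketene acetal. C4 holds a methylene end, C8, by a double bond, and it carries two oxygens. One of them bears the trimethylsilyl group. The other, O2, bears the propargyl group: its methylene carbon C1 is joined to C7, and C7 is joined by a triple bond to C6, the alkyne end with one hydrogen.

What is the molecule on the right? It is a trimethylsilyl ester of an acid with an allene in its chain. C4 is the carbonyl carbon, with O2 as its carbonyl oxygen. C8 is a methylene group between C4 and C6. C6, C7 and C1 make up the allene, with C7 as its middle carbon and C1 as a methylene end.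

Which other bonds differ between the two sides? C4-O2 rises to a double bond. C8-C4 drops to a single bond. C1-C7 rises to a double bond. C7-C6 is a triple bond on the left and a double bond on the right.

All energies are electronic energies in the gas phase; reaction energies are differences between the reactant and the product, each at its lowest located minimum; the geometries come from B3LYP-D3(BJ)/def2-SVP and stay the same at both levels. From M06-2X/def2-TZVP to ωB97M-V/def2-TZVP this step's reaction energy goes from -36.0 kcal/mol to -38.8 kcal/mol: a shift of -2.8 kcal/mol. For this class (197 counted steps), the same change of level shifts the reaction energy by -3.1 kcal/mol in the median, by -3.8 kcal/mol to -2.7 kcal/mol in eight of ten; this step is among those counted and lies inside that span. On a further step of the class, take 3.1 kcal/mol off its reaction energy at M06-2X/def2-TZVP to estimate the one at ωB97M-V/def2-TZVP, usually to within 0.7 kcal/mol (how far that span reaches from its median); the margin tells how well the one level can stand in for the other in this class, not how accurate either is. Worked on this step, -36.0 kcal/mol less 3.1 kcal/mol makes -39.1 kcal/mol, where ωB97M-V/def2-TZVP gives -38.8 kcal/mol; the difference, 0.3 kcal/mol, is inside the margin.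

How often such an estimate holds was counted on some computed cases of the class; for further cases it may hold less often.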